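The bonds to be made and broken are named by the atom labels of the reaction as drawn, `[CH:1]#[N+:5][CH2-:8].COB(OC)/[CH:4]=[CH:6]/C>>COB(OC)[C@@H:4]1[CH2:8][N:5]=[CH:1][C@H:6]1C`. As drawn, from left to right, this step is a 1,3-dipolar cycloaddition of a nitrile ylide to an alkene. C1-C6 and C8-C4 are the two new bonds on the product side, and no link between two atoms is gone from it. C6-C4 drops to a single bond. The carbon-nitrogen triple bond of the left-hand molecule appears as a carbon-nitrogen double bond on the right. That molecule is a chain of three heavy atoms: C1 carries one hydrogen and is triple-bonded to N5, which bears the formal positive charge, and N5 is joined to C8, a methylene end with the formal negative charge. Its partner is an alkene drawn trans: C4 carries one hydrogen and a boron atom with two methoxy groups, and C6 carries one hydrogen and a methyl group. The product is a neutral five-membered ring holding one nitrogen atom. The boron group stands on C4 and the methyl group on C6, and both carbons are stereocentres of defined configuration as drawn. C8 is now a ring methylene, and C1, with its one hydrogen, is the carbon of the double bond to N5. The geometries come from B3LYP-D3(BJ)/def2-SVP and stay the same at both levels; the energies are electronic, in the gas phase; a reaction energy is the difference between the separate, relaxed molecules of the two sides. This step's reaction energy reads -66.5 kcal/mol at B3LYP-D3(BJ)/def2-SVP and -73.0 kcal/mol at ωB97M-V/def2-TZVP: the reaction energy shifts by -6.5 kcal/mol. Among the 262 steps counted for this class, the shift has a median of -6.6 kcal/mol, eight of ten from -7.9 kcal/mol to -5.8 kcal/mol; this step, one of those counted, lies inside that span. With a further step of this class in hand, the class's rule gives its reaction energy at ωB97M-V/def2-TZVP as the one at B3LYP-D3(BJ)/def2-SVP less 6.6 kcal/mol, allowing 1.3 kcal/mol, as far as that span reaches from the median; such a margin covers the move from one level to the other and says nothing of the error left at the second. This step by the rule: -66.5 kcal/mol less 6.6 kcal/mol comes to -73.1 kcal/mol; at ωB97M-V/def2-TZVP the calculation gives -73.0 kcal/mol, a gap of 0.1 kcal/mol, inside the margin.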